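`C[BH-:1](C)[O+:6]=[CH:8]Cc1ccc(C(F)(F)F)cc1`

How high is the barrier for this step on boron, and how much does that number differ from one level of theory to the next?

Good question; let us start from the structures. Boron B1 carries two methyl groups and the hydrogen H1, and it is bonded to O6. O6 is double-bonded to C8, and C8 carries one hydrogen of its own and a methylene group, which leads on to a benzene ring bearing a trifluoromethyl group. B1 has a formal negative charge and O6 a formal positive one. Here is the reaction as drawn: `C[BH-:1](C)[O+:6]=[CH:8]Cc1ccc(C(F)(F)F)cc1>>C[B:1](C)[O:6][CH2:8]Cc1ccc(C(F)(F)F)cc1`. The step drawn here, read from left to right, is a hydride shift from boron to carbon in the Lewis adduct of a borane and a carbonyl compound.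

Now read the two sides against each other. H1-C8 forms, B1-H1 breaks, and C8-O6 drops to a single bond. On the right, B1 keeps its two methyl groups and O6, neither atom bears a formal charge, and C8 holds two hydrogens.

Two things are open. How high does the saddle point between these structures lie over the reactant? And how far does that number differ from level to level? The saddle point and the minima on both sides were optimised at B3LYP-D3(BJ)/def2-SVP, and every other level you meet below is a single point on those structures. The level is B3LYP-D3(BJ)/def2-SVP in the gas phase and the energies are given in electronic energy, unless something else is named; a barrier is counted from the reactant at its lowest located minimum.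

Begin with the level of the structures themselves. The step has a barrier in electronic energy above the reactant at its lowest located minimum at B3LYP-D3(BJ)/def2-SVP in the gas phase that comes to 10.7 kcal/mol. The whole reaction comes with a -49.4 kcal/mol reaction energy in electronic energy between the separate, relaxed molecules of the two sides at B3LYP-D3(BJ)/def2-SVP in the gas phase.

Next, stay with the same basis set and turn to B3LYP/def2-SVP. The step now has a barrier in electronic energy above the reactant at its lowest located minimum at B3LYP/def2-SVP//B3LYP-D3(BJ)/def2-SVP in the gas phase that comes to 12.2 kcal/mol. The whole reaction comes with a -46.0 kcal/mol reaction energy in electronic energy between the separate, relaxed molecules of the two sides at B3LYP/def2-SVP//B3LYP-D3(BJ)/def2-SVP in the gas phase. In electronic energy in the gas phase, the change from B3LYP-D3(BJ)/def2-SVP to B3LYP/def2-SVP//B3LYP-D3(BJ)/def2-SVP raises the barrier, counted from the reactant at its lowest located minimum, by 1.5 kcal/mol.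

Then take ωB97X-D/6-311+G(d,p), which changes both the functional and the basis set. The step has a barrier in electronic energy above the reactant at its lowest located minimum at ωB97X-D/6-311+G(d,p)//B3LYP-D3(BJ)/def2-SVP in the gas phase that comes to 9.5 kcal/mol. The whole reaction comes with a -50.4 kcal/mol reaction energy in electronic energy between the separate, relaxed molecules of the two sides at ωB97X-D/6-311+G(d,p)//B3LYP-D3(BJ)/def2-SVP in the gas phase. In electronic energy in the gas phase, the change from B3LYP-D3(BJ)/def2-SVP to ωB97X-D/6-311+G(d,p)//B3LYP-D3(BJ)/def2-SVP lowers the barrier, counted from the reactant at its lowest located minimum, by 1.3 kcal/mol.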